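Read the drawing first: `COC(=O)[C:4]#[N+:6][O-:9].CC(C)N(C)[C:3]#[N:1]>>COC(=O)[c:4]1[n:6][o:9][c:3](N(C)C(C)C)[n:1]1`. The ester group sits on C4, and C4 is triply bonded to N6, which carries O9. In the partner, C3 carries a nitrogen with a methyl and an isopropyl group, and C3 is triply bonded to N1. Two bonds must form, C4-N1 and O9-C3, and the product as drawn holds a ring of five atoms: C4, N6, O9, C3 and N1. The step drawn here, read from left to right, is a 1,3-dipolar cycloaddition of a nitrile oxide to a cyano group.

What has to be known before anyone quotes a barrier for this step? How high is the saddle point, counted from where, in which kind of energy, and by which method? Is that one number or several?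

Those terms need fixing before any figure means anything: the level is ωB97M-V/def2-TZVP//B3LYP-D3(BJ)/def2-SVP in the gas phase, the energies are given in electronic energy and a barrier is counted from the separated molecules, unless something else is named. On that footing, the calculation finds a 12.8 kcal/mol barrier above the separated molecules, in electronic energy at ωB97M-V/def2-TZVP//B3LYP-D3(BJ)/def2-SVP in the gas phase. What happens once the vibrations enter? With zero-point energy the step has a 13.0 kcal/mol barrier above the separated molecules, in electronic energy with zero-point energy at ωB97M-V/def2-TZVP//B3LYP-D3(BJ)/def2-SVP in the gas phase. The enthalpy of activation is the heat that must go in at constant pressure to take the reactants to the saddle point. Enthalpy itself brings a 12.9 kcal/mol barrier above the separated molecules, in enthalpy at ωB97M-V/def2-TZVP//B3LYP-D3(BJ)/def2-SVP in the gas phase. Does the climb look different once free energy is taken? Here the step has a 24.9 kcal/mol barrier above the separated molecules, in free energy (harmonic, 1 atm) at ωB97M-V/def2-TZVP//B3LYP-D3(BJ)/def2-SVP in the gas phase. That figure carries a standard state, so what does the other one give? The step then has a 23.0 kcal/mol barrier above the separated molecules, in free energy (harmonic, 1 M) at ωB97M-V/def2-TZVP//B3LYP-D3(BJ)/def2-SVP in the gas phase. And the low modes, treated harmonically so far: what of them? With that change the step has a 26.3 kcal/mol barrier above the separated molecules, in free energy (low modes after Grimme, 1 atm) at ωB97M-V/def2-TZVP//B3LYP-D3(BJ)/def2-SVP in the gas phase. At the other standard state the step has a 24.4 kcal/mol barrier above the separated molecules, in free energy (low modes after Grimme, 1 M) at ωB97M-V/def2-TZVP//B3LYP-D3(BJ)/def2-SVP in the gas phase.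

The geometries stay; does the method behind the energies matter? On the geometries optimised at B3LYP-D3(BJ)/def2-SVP, the saddle point's and those of the minima on both sides, the barrier in electronic energy above the separated molecules in the gas phase comes to 8.1 kcal/mol at B3LYP-D3(BJ)/def2-SVP, 8.4 kcal/mol at PBE0-D3(BJ)/def2-SVP, 15.1 kcal/mol at ωB97X-D/def2-TZVP and 12.8 kcal/mol at ωB97M-V/def2-TZVP. How far does each figure move? From B3LYP-D3(BJ)/def2-SVP to PBE0-D3(BJ)/def2-SVP//B3LYP-D3(BJ)/def2-SVP the barrier, counted from the separated molecules, moves by 0.3 kcal/mol: the two values count as about the same; both barriers are in electronic energy in the gas phase. Beside it stands one further comparison: from B3LYP-D3(BJ)/def2-SVP to ωB97X-D/def2-TZVP//B3LYP-D3(BJ)/def2-SVP the barrier, counted from the separated molecules, rises by 7.0 kcal/mol; both barriers are in electronic energy in the gas phase.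

Where does the step lead? The step has a -57.9 kcal/mol reaction energy between the minima at the two ends of the path, in electronic energy at ωB97M-V/def2-TZVP//B3LYP-D3(BJ)/def2-SVP in the gas phase. The calculation also gives a -49.9 kcal/mol reaction energy between the minima at the two ends of the path, in electronic energy at B3LYP-D3(BJ)/def2-SVP in the gas phase.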